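For the reaction `FC(F)(F)[C:6]#[N+:7][S-:4].FC(F)(F)Oc1cccc([CH:1]=[O:3])c1>>FC(F)(F)Oc1cccc([C@@H:1]2[S:4][N:7]=[C:6](C(F)(F)F)[O:3]2)c1`, how far along its path does the saddle point lie, how does that position go with the reaction energy, and does this step go with its class?

Two new bonds have to be made, C6-O3 and S4-C1, and two bonds already present have to give up bond order, C6-N7 and O3-C1. Nothing is cut outright: every atom keeps the neighbours it has in the reactants and gains the new ones. One partner, `FC(F)(F)[C:6]#[N+:7][S-:4]`, is the nitrile sulfide, an open chain of C6, N7 and S4. C6 and N7 are joined by a triple bond, S4 is attached to N7 by a single bond, N7 carries a formal positive charge and S4 a formal negative charge. The other partner, `[O:3]=[CH:1]c1cccc(OC(F)(F)F)c1`, is an aromatic aldehyde, with C1 joined to O3 by a double bond.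

As drawn, from left to right, this step is a 1,3-dipolar cycloaddition of a nitrile sulfide to a carbonyl group.

The two ends of the dipole go to the two ends of the carbonyl group: the sulfur end, S4, to the carbonyl carbon, C1, and the carbon end, C6, to the carbonyl oxygen, O3. C6-N7 goes from the triple bond drawn in the dipole to the double bond drawn in the product, and O3-C1 drops to a single bond. The formal charges on N7 and S4 are gone from the product as drawn.

The product, `FC(F)(F)Oc1cccc([C@H:1]2[O:3][C:6](C(F)(F)F)=[N:7][S:4]2)c1`, holds a five-membered ring. Going round it from C1, the atoms are S4, N7, C6 and O3, and O3 closes back onto C1.

Now the groups at the reacting atoms. C6 bears a trifluoromethyl group, in the dipole and in the product alike. N7 and S4 bear no substituent in the dipole. C1 bears one hydrogen and a benzene ring, and that ring carries a trifluoromethoxy group meta to C1. O3 has no other substituent. In the product, C1 has four different neighbours, hydrogen, the benzene ring, S4 and O3, and it is drawn as a stereocentre with one configuration.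

Counted from the complex of the two partners, the energies are electronic, at B3LYP-D3(BJ)/def2-SVP in the gas phase; how far a bond has come is measured by the share made of its change in Wiberg bond order from end to end of the path.

The step has a barrier of 9.8 kcal/mol and a reaction energy of -25.0 kcal/mol.

At the saddle point C6-O3 measures 1.90 Å (bond order 0.34) and S4-C1 measures 2.74 Å (bond order 0.28).

The 56 steps of its class, computed alike, have a median of 32% for how far the two forming bonds have come at the saddle point, and eight of ten lie between 29% and 34%; here it is 31% on the mean: this step lies inside that span.

These steps split at their median reaction energy, -23.5 kcal/mol: the more downhill half has its saddle points at a median of 31%, the other half at 32%: within a point of each other: in this class the two halves do not part; this step is of the more downhill half.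

Three classes computed alike, in the order of their median reaction energies, each with that median and with the median of how far the bonds have come at its saddle points: 154 steps of the kind a 1,3-dipolar cycloaddition of an azide to an alkyne: -66.5 kcal/mol, 22%; this step's own class, 56 steps: -23.5 kcal/mol, 32%; 494 steps of the kind a retro-hetero-Diels-Alder loss of carbon dioxide from a 3,6-dihydro-2-pyranone to a diene: -0.4 kcal/mol, 53%.

Eight of ten or more of the steps of this step's class keep within 3 points of its median; allow for as much on a next step of the class. B3LYP-D3(BJ)/def2-SVP puts this step's reaction energy too high: on the same geometries ωB97M-V/def2-TZVP gives -36.9 kcal/mol. At ωB97M-V/def2-TZVP the median reaction energy for this step's class would be about -36 kcal/mol in place of -23.5 kcal/mol.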